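`[H]/[N:4]=[CH:8]\N.O=[C:2](O)[NH2:7]`

Let us start with the bonds on the board. C8-N7 forms, N4-C2 forms, and C2-N7 breaks. The two molecules are `[H]/[N:4]=[CH:8]\N` and `O=[C:2](O)[NH2:7]`, and what we are heading for is `N[CH:8]([NH:4][C:2](=O)O)[NH2:7]`. Reading the drawings: N7 is the amino nitrogen on the carbonyl carbon C2, N4 is the imine nitrogen, and C8 is the carbon it is doubly bonded to. The amino group leaves C2 and lands on C8, while N4 takes its place on C2. C8-N4 drops to a single bond. At the saddle point the reacting atoms N4, C8, N7 and C2 form a ring of four atoms.

The geometries we have, the saddle point and the minima on both sides of it, come from B3LYP-D3(BJ)/def2-SVP in the gas phase. What is open now? How high does this four-atom exchange stand above the two separated molecules? And how much does that number move when we keep the geometries and change the level?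

We need a convention, so let us write it in the corner of the board: barriers are counted from the separated molecules; unless something else is named they are given in electronic energy, in the gas phase, at B3LYP-D3(BJ)/def2-SVP.

Now the height of the step at the geometry's own level: the calculation finds a barrier in electronic energy above the separated molecules at B3LYP-D3(BJ)/def2-SVP in the gas phase that comes to 43.3 kcal/mol. Two other levels remain on our board. On the same structures we get a barrier in electronic energy above the separated molecules at M06-2X/def2-TZVP//B3LYP-D3(BJ)/def2-SVP in the gas phase that comes to 45.6 kcal/mol. Next to it on the board goes a barrier in electronic energy above the separated molecules at ωB97M-V/def2-TZVP//B3LYP-D3(BJ)/def2-SVP in the gas phase that comes to 44.9 kcal/mol.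

That leaves the shifts. We write them underneath: set against B3LYP-D3(BJ)/def2-SVP, M06-2X/def2-TZVP//B3LYP-D3(BJ)/def2-SVP raises the barrier, counted from the separated molecules, by 2.3 kcal/mol, both in electronic energy in the gas phase. And beside that, set against B3LYP-D3(BJ)/def2-SVP, ωB97M-V/def2-TZVP//B3LYP-D3(BJ)/def2-SVP raises the barrier, counted from the separated molecules, by 1.6 kcal/mol, both in electronic energy in the gas phase.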